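`FC(F)(F)/[C:4]([CH:9]=[CH2:2])=[CH:11]/[CH:5]=[CH:8]\[CH3:3]>>FC(F)(F)[C:4](=[CH:9]/[CH3:2])/[CH:11]=[CH:5]\[CH:8]=[CH2:3]`

`CC/[C:4]([CH:9]=[CH2:2])=[CH:11]/[CH:5]=[CH:8]\[CH3:3]>>CC[C:4](=[CH:9]/[CH3:2])/[CH:11]=[CH:5]\[CH:8]=[CH2:3]`

Taken from left to right as drawn, the one reaction is a [1,7]-sigmatropic hydrogen shift and so is the other.

One group separates the two structures: C4 bears a trifluoromethyl group in the trifluoromethyl member and an ethyl group in the ethyl member. On the left-hand side of each reaction stands a chain of seven carbon atoms in the sequence C2, C9, C4, C11, C5, C8, C3, with double bonds C2-C9, C4-C11 and C5-C8. C2 is a methylene end of this chain, and C3 is a methyl end that holds H3. On the right-hand side stands the isomer in which C2 is the methyl end and C3 the methylene end. In both members the right-hand side has the new bond H3-C2, and H3-C3 is lost. C9-C2, C11-C4 and C8-C5 each drop to a single bond; C4-C9, C5-C11 and C3-C8 each rise to a double bond. The varied group stands on C4 on both sides. C4 is doubly bonded to C11 on the left-hand side and to C9 on the right-hand side, and it is therefore itself an atom whose bonds change. It lies two bonds from C2 and four bonds from C3.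

A reaction energy is, for both members, the difference between the reactant and the product, each at its lowest located minimum, left-hand side subtracted from right-hand side; what is compared throughout is the electronic reaction energy in the gas phase; structures are not part of the comparison: reactants and products are those optimised at B3LYP-D3(BJ)/def2-SVP for both levels; lower means further towards the negative; at 1.0 kcal/mol or less apart, two reaction energies are too close to call.

At B3LYP/def2-SVP the trifluoromethyl member shows a reaction energy of 2.2 kcal/mol, the ethyl member one of 3.5 kcal/mol; the two differ by 1.3 kcal/mol, with the trifluoromethyl member the lower.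

The trifluoromethyl member's reaction energy at B3LYP-D3(BJ)/def2-SVP amounts to 1.2 kcal/mol, the ethyl member's to 2.6 kcal/mol; the difference comes to 1.4 kcal/mol, and the lower value belongs to the trifluoromethyl member.

The difference, the ethyl member's reaction energy less the trifluoromethyl member's, is what a formal exchange would cost or give: the ethyl member's reaction forwards together with the trifluoromethyl member's backwards.

As the level changes, the trifluoromethyl member's reaction energy shifts by -1.0 kcal/mol, the ethyl member's by -0.9 kcal/mol; the difference was +1.3 kcal/mol and becomes +1.4 kcal/mol: a change of 0.1 kcal/mol.

Within the class (164 counted pairs from 66 reactions), signs aside, the median is 1.1 kcal/mol for a reaction energy's shift and 0.3 kcal/mol for a difference's change, and 0.7 kcal/mol bounds the change in eight pairs out of ten; ranking is possible at B3LYP/def2-SVP for 92 pairs: at B3LYP-D3(BJ)/def2-SVP the ranking comes out the same in 82, opposite in none, too close to call in 10; this pair was itself counted.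

For one more pair from the class, carry the difference at B3LYP/def2-SVP over unchanged; eight times out of ten the difference at B3LYP-D3(BJ)/def2-SVP lies within 0.7 kcal/mol of that; the ranking is kept in 82 of 92 ranked pairs; one reaction energy alone shifts by 1.1 kcal/mol in the median, at least double the 0.3 kcal/mol of a difference; the accuracy of either level is not what these counts test.

For this pair the rule is off by 0.1 kcal/mol, a miss within the 0.7 kcal/mol that covers eight pairs in ten; and the trifluoromethyl member keeps the lower reaction energy from B3LYP/def2-SVP to B3LYP-D3(BJ)/def2-SVP.

How often such an estimate holds was counted on some computed cases of the class; for further cases it may hold less often.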